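`C[C:1](=O)[O:3]/[CH:8]=[CH:6]\[C:5](c1c(F)c(F)c(F)c(F)c1F)=[O:4]>>C[C:1](=O)[O:4]/[C:5](c1c(F)c(F)c(F)c(F)c1F)=[CH:6]\[CH:8]=[O:3]`

`C[C:1](=O)[O:3]/[CH:8]=[CH:6]\[C:5](c1ccccn1)=[O:4]>>C[C:1](=O)[O:4]/[C:5](c1ccccn1)=[CH:6]\[CH:8]=[O:3]`

One class holds both reactions shown: taken from left to right as drawn, either one is a 1,5-shift of an acyl group between the two oxygens of an enol ester of a 1,3-dicarbonyl compound.

Single change between the two drawings: the group on C5, pentafluorophenyl in the pentafluorophenyl member and 2-pyridyl in the 2-pyridyl member. Atom labels are shared, and the rest of these notes covers both members at once.

Left-hand side: an enol ester. The acetyl group is bonded to O3 through its carbonyl carbon C1, O3 is bonded to C8, C8 is double-bonded to C6, and C6 is joined to C5, a ketone carbon with O4 as its oxygen.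

Right-hand side: the acetyl group is bonded to O4 through C1, O4 is bonded to C5, C5 is double-bonded to C6, and C6 is joined to C8, an aldehyde carbon with O3 as its oxygen.

Bonds to note: O4-C1 forms and O3-C1 breaks. In the chain joining the two oxygens, C5-C6 rises to a double bond, C8-O3 rises to a double bond, O4-C5 drops to a single bond and C6-C8 drops to a single bond.

Where the changed group sits: on both sides it is bonded directly to C5, an atom whose bonds change. In the pentafluorophenyl member it is a six-membered carbon ring with five fluorines; in the 2-pyridyl member it is a pyridine ring attached through the carbon next to its nitrogen. As drawn, none of the ring atoms has a bond that changes.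

Right-hand side less left-hand side, taken between the reactant and the product, each at its lowest located minimum: that is either member's reaction energy; structures are not part of the comparison: reactants and products are those optimised at B3LYP-D3(BJ)/def2-SVP for both levels; only the level changes; the reaction energies stay electronic and in the gas phase; lower means further towards the negative; at 1.0 kcal/mol or less apart, two reaction energies are too close to call.

The pentafluorophenyl member's reaction energy at B3LYP-D3(BJ)/def2-SVP amounts to 3.2 kcal/mol, the 2-pyridyl member's to 2.0 kcal/mol; the two differ by 1.2 kcal/mol, with the 2-pyridyl member the lower.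

At B3LYP-D3(BJ)/def2-TZVP, 2.4 kcal/mol is computed as the reaction energy of the pentafluorophenyl member, 2.7 kcal/mol as that of the 2-pyridyl member; neither is named as the lower, since 0.3 kcal/mol is too close to call.

The difference, the 2-pyridyl member's reaction energy less the pentafluorophenyl member's, is itself a reaction energy: that of a formal exchange, the 2-pyridyl member's reaction run forwards and the pentafluorophenyl member's run backwards.

The pentafluorophenyl member's reaction energy shifts by -0.8 kcal/mol between B3LYP-D3(BJ)/def2-SVP and B3LYP-D3(BJ)/def2-TZVP; the 2-pyridyl member's shifts by +0.7 kcal/mol; the difference between the two changes by 1.5 kcal/mol, from -1.2 kcal/mol to +0.3 kcal/mol.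

For 309 pairs from 233 reactions of the class, a pair's difference changes by a median of 0.2 kcal/mol, against 0.4 kcal/mol for a reaction energy alone, both as sizes; in eight pairs out of ten the change is 1.0 kcal/mol or less; 83 pairs can be ranked at B3LYP-D3(BJ)/def2-SVP, and at B3LYP-D3(BJ)/def2-TZVP the ranking is unchanged in 58, reversed in none and lost, as too close, in 25; this pair is part of that count.

For one more pair from the class, the difference at B3LYP-D3(BJ)/def2-SVP serves as the estimate at B3LYP-D3(BJ)/def2-TZVP, to within 1.0 kcal/mol eight times out of ten; of the 83 ranked pairs the ranking survives in 58; single reaction energies are shifted at least twice as much, 0.4 kcal/mol against 0.2 kcal/mol in the median; agreement between the two settings is counted; the accuracy of either level is a separate matter.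

Carried over unchanged, this pair's difference would be off by 1.5 kcal/mol, outside the 1.0 kcal/mol allowed; and a ranking is possible at B3LYP-D3(BJ)/def2-SVP (the 2-pyridyl member lower) but not at B3LYP-D3(BJ)/def2-TZVP.

How often such an estimate holds was counted on some computed cases of the class; for further cases it may hold less often.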